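Question: what does "the barrier" of the cycloaddition of `[CH2:9]=[CH:7][C:6](=[CH2:1])C1CC1` with `[CH2:4]=[C:3](Br)C=O` mean, and how high is it in each way of counting?

Read the structures as drawn. In the diene, C6 bears a cyclopropyl group and lies between the methylene end C1 and C7, which is joined to the other methylene end C9. In the other partner, C3 bears a bromine atom and an aldehyde group, and C4 is a plain methylene end. C9-C4 forms and C1-C3 forms, C7-C6 rises to a double bond while C1-C6, C7-C9 and C3-C4 drop to single bonds, and the product `O=C[C@@]1(Br)CCC=C(C2CC2)C1` holds a new ring of six atoms. The saddle point is exo.

The forecaster reasoned that aldehyde and bromine on C3 pull electron density out of the alkene and that the cyclopropyl group on C6 feeds the diene, so that the two partners should suit each other. It reasoned that joining C1 to the substituted C3 would go against the natural polarisation and should add to the cost. For the reaction energy the forecaster argued that the trade of two pi bonds for two sigma bonds should release much energy, and that the quaternary C3 would take some of it back.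

For the energies a convention is needed: the level is ωB97M-V/def2-TZVP//B3LYP-D3(BJ)/def2-SVP in the gas phase and the energies are given in electronic energy, unless something else is named; a barrier is counted from the separated molecules. The calculation finds a barrier in electronic energy above the separated molecules at ωB97M-V/def2-TZVP//B3LYP-D3(BJ)/def2-SVP in the gas phase that comes to 16.0 kcal/mol. The blind forecast of 18.0 kcal/mol for the barrier in electronic energy above the separated molecules at ωB97M-V/def2-TZVP//B3LYP-D3(BJ)/def2-SVP in the gas phase was 2.0 kcal/mol too high, which counts as a hit. On the energy of the whole step, the blind forecast of -36.0 kcal/mol for the reaction energy in electronic energy between the separate, relaxed molecules of the two sides at ωB97M-V/def2-TZVP//B3LYP-D3(BJ)/def2-SVP in the gas phase was 14.2 kcal/mol too high.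

Now the kind of energy. With zero-point energy the same saddle point has a barrier in electronic energy with zero-point energy above the separated molecules at ωB97M-V/def2-TZVP//B3LYP-D3(BJ)/def2-SVP in the gas phase that comes to 17.6 kcal/mol. As an enthalpy it is a barrier in enthalpy above the separated molecules at ωB97M-V/def2-TZVP//B3LYP-D3(BJ)/def2-SVP in the gas phase that comes to 17.0 kcal/mol. As a free energy it becomes a barrier in free energy (harmonic, 1 atm) above the separated molecules at ωB97M-V/def2-TZVP//B3LYP-D3(BJ)/def2-SVP in the gas phase that comes to 30.6 kcal/mol. The other treatment of the low modes yields a barrier in free energy (low modes after Grimme, 1 atm) above the separated molecules at ωB97M-V/def2-TZVP//B3LYP-D3(BJ)/def2-SVP in the gas phase that comes to 31.5 kcal/mol. The standard state of a free energy for dissolved species is a concentration of one mole per litre for each species, in place of a pressure of one atmosphere. In that standard state the computed value is a barrier in free energy (harmonic, 1 M) above the separated molecules at ωB97M-V/def2-TZVP//B3LYP-D3(BJ)/def2-SVP in the gas phase that comes to 28.7 kcal/mol.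

Finally the starting point of the count. From the complex the optimised structures give a barrier in electronic energy above the complex of the two partners at ωB97M-V/def2-TZVP//B3LYP-D3(BJ)/def2-SVP in the gas phase that comes to 18.0 kcal/mol. The free energy from that zero is a barrier in free energy (harmonic, 1 atm) above the complex of the two partners at ωB97M-V/def2-TZVP//B3LYP-D3(BJ)/def2-SVP in the gas phase that comes to 21.6 kcal/mol.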